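`COc1ccc([C:3](=[CH2:2])[CH2:8][O:4][S@@:9](C)=O)cc1`

I start with the ring of five atoms in which the bonds change: C2, C3, C8, O4 and S9. Here is the step as drawn: `COc1ccc([C:3](=[CH2:2])[CH2:8][O:4][S@@:9](C)=O)cc1>>COc1ccc([C:3]([CH2:2][S@:9](C)(=O)=[O:4])=[CH2:8])cc1`. On the left, O4 links C8 to S9, and C2 is the methylene end of the double bond at C3. S9 carries a methyl group and a doubly bonded oxygen. A benzene ring with a methoxy group stands on C3 on both sides.

Now I read across the arrow. C2-S9 is the new bond. C8-O4 breaks. C3-C8 rises to a double bond, and C2-C3 drops to a single bond. O4-S9 rises to a double bond, and the sulfur ends up with two doubly bonded oxygens.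

The step drawn here, read from left to right, is a [2,3] rearrangement of an allyl sulfinate to an allyl sulfone.

I have three questions. How high is the saddle point between these two structures? How far does that number move when I change the kind of energy or the starting point of the count? Where does the step end, relative to its start?

I fix my convention now: barriers are counted from the reactant at its lowest located minimum; unless something else is named they are given in electronic energy, in the gas phase, at ωB97M-V/def2-TZVP//B3LYP-D3(BJ)/def2-SVP. On that footing the step has a barrier in electronic energy above the reactant at its lowest located minimum at ωB97M-V/def2-TZVP//B3LYP-D3(BJ)/def2-SVP in the gas phase that comes to 35.7 kcal/mol.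

I go on to the next kind of energy. Here I take a barrier in electronic energy with zero-point energy above the reactant at its lowest located minimum at ωB97M-V/def2-TZVP//B3LYP-D3(BJ)/def2-SVP in the gas phase that comes to 34.3 kcal/mol. The step after that brings a barrier in enthalpy above the reactant at its lowest located minimum at ωB97M-V/def2-TZVP//B3LYP-D3(BJ)/def2-SVP in the gas phase that comes to 34.0 kcal/mol.

The free energy of activation is the free-energy difference between the saddle point and the starting minimum, the quantity that enters the rate constant. I write down a barrier in free energy (harmonic, 1 atm) above the reactant at its lowest located minimum at ωB97M-V/def2-TZVP//B3LYP-D3(BJ)/def2-SVP in the gas phase that comes to 35.1 kcal/mol.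

I change the treatment of the low modes. That gives a barrier in free energy (low modes after Grimme, 1 atm) above the reactant at its lowest located minimum at ωB97M-V/def2-TZVP//B3LYP-D3(BJ)/def2-SVP in the gas phase that comes to 34.8 kcal/mol.

I change the standard state as well, for each treatment in turn. The harmonic route ends at a barrier in free energy (harmonic, 1 M) above the reactant at its lowest located minimum at ωB97M-V/def2-TZVP//B3LYP-D3(BJ)/def2-SVP in the gas phase that comes to 35.1 kcal/mol. The other route ends at a barrier in free energy (low modes after Grimme, 1 M) above the reactant at its lowest located minimum at ωB97M-V/def2-TZVP//B3LYP-D3(BJ)/def2-SVP in the gas phase that comes to 34.8 kcal/mol.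

Now the starting point of the count. The path has a minimum of its own at its reactant end, and that gives me a second zero. From it I get a barrier in electronic energy above the minimum at the reactant end of the path at ωB97M-V/def2-TZVP//B3LYP-D3(BJ)/def2-SVP in the gas phase that comes to 35.4 kcal/mol.

I turn to where the step leads. The hybrid functional with the small basis gives a reaction energy of 3.7 kcal/mol in electronic energy between the minima at the two ends of the path at B3LYP-D3(BJ)/def2-SVP in the gas phase. The step has a reaction energy of -11.8 kcal/mol in electronic energy between the minima at the two ends of the path at ωB97M-V/def2-TZVP//B3LYP-D3(BJ)/def2-SVP in the gas phase.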